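Which groups sit on the reacting atoms in `[CH:3]#[CH:5].C[B:9](Br)[Br:8]>>C[B:9](Br)/[CH:3]=[CH:5]\[Br:8]`? In the alkyne `[CH:3]#[CH:5]`, C3 and C5 each bear one hydrogen, and a triple bond joins them. In `C[B:9](Br)[Br:8]`, B9 bears a methyl group, Br8 and a further bromine atom.

As drawn, from left to right, this step is a haloboration of an alkyne, boron and the halogen adding to one side over four centres.

Which bonds change between these atoms? C3-B9 forms, joining boron to one alkyne carbon. C5-Br8 forms at the other alkyne carbon. B9-Br8 breaks.

What is new in the product `C[B:9](Br)/[CH:3]=[CH:5]\[Br:8]`? C3 now bears the boron with its methyl group and remaining bromine, C5 bears Br8, and a double bond is drawn between C3 and C5, with B9 and Br8 on the same side of it.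

Counted from the separated molecules: electronic energies, gas phase, geometries from B3LYP-D3(BJ)/def2-SVP throughout.

From B3LYP/def2-SVP to B3LYP-D3(BJ)/def2-SVP this step's barrier goes from 18.0 kcal/mol to 12.1 kcal/mol: by -5.9 kcal/mol. Over 53 steps of the class, computed alike, that change has a median of -8.0 kcal/mol; its middle eight tenths run from -10.4 kcal/mol to -6.1 kcal/mol: this step lies over the upper end of that span. For a next step of this class computed alike, add the class's median to its barrier at B3LYP/def2-SVP and allow 2.4 kcal/mol either way for the barrier at B3LYP-D3(BJ)/def2-SVP: the sum lay that near in eight of ten or more of the steps counted. If nothing is added, this step's barrier at B3LYP/def2-SVP is 5.9 kcal/mol off the one at B3LYP-D3(BJ)/def2-SVP; with the median added the sum reads 10.0 kcal/mol and misses by 2.1 kcal/mol: within the allowance; that allowance is the span's longer side from the median: a step can lie beyond the end nearer the median and within the allowance. This step is itself among the 53 steps counted.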